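`FC(F)(F)[C:4]([CH:6]=[CH2:9])=[O:3].C1CO[CH:1]=[CH:8]C1`

I start with the bonds. C9-C1 forms. O3-C8 forms. Those are the two new links between the partners, and nothing is marked as breaking outright.

The enone is `FC(F)(F)[C:4]([CH:6]=[CH2:9])=[O:3]`. It carries a trifluoromethyl group on C4, a carbonyl oxygen O3 on the same carbon, and a vinyl unit running from C6 out to the methylene end C9. The other partner is `C1CO[CH:1]=[CH:8]C1`, a six-membered ring with one oxygen, and that oxygen is attached to C1 of the ring's double bond.

The product is `FC(F)(F)[C:4]1=[CH:6][CH2:9][C@@H:1]2OCCC[C@@H:8]2[O:3]1`. I read the rest of the changes off it. C9-C6 drops to a single bond. C4-O3 drops to a single bond. C1-C8 drops to a single bond. C6-C4 rises to a double bond. I count the reacting atoms: O3, C4, C6, C9, C1, C8. At the transition state they form a ring of six atoms, and the arrangement is endo.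

Now my questions. Where on the path does the transition state lie? How high is it? How far has each new bond come at the points I inspect? Does the path pause anywhere on the way?

I need conventions. For the energies, the level is B3LYP-D3(BJ)/def2-SVP in the gas phase and the energies are given in electronic energy, unless something else is named; a barrier is counted from the complex of the two partners. For the bonds, by bond order is meant the Wiberg bond order in the IAO basis.

I walk from the reactant end. At my opening stop I look at the two gaps between the partners, carbon to carbon and oxygen to carbon. The calculation finds that at 26% of the stretch of the path in which the bonds change the electronic energy at B3LYP-D3(BJ)/def2-SVP in the gas phase is 17.2 kcal/mol above the complex of the two partners, with C9-C1 at 2.25 Å (bond order 0.21), O3-C8 at 2.38 Å (0.12).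

Next I want the location of the top. In the computed path, the transition state lies at 44% of the stretch of the path in which the bonds change. As a verdict on its position, judged by how far the bond changes have come, the transition state is early.

What do the two new bonds look like relative to each other at that top? Here C9-C1 is further along than O3-C8 at the transition state.

I move on, just past the top. Again I watch the same two contacts and the energy. On this side, at 51% of the stretch of the path in which the bonds change the electronic energy at B3LYP-D3(BJ)/def2-SVP in the gas phase is 21.3 kcal/mol above the complex of the two partners, with C9-C1 at 1.89 Å (bond order 0.61), O3-C8 at 2.18 Å (0.34).

Does an intermediate turn up anywhere along the way? According to the computed profile, the path runs in one stage.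

One question is left: the height. The optimised saddle point stands for a barrier in electronic energy above the complex of the two partners at B3LYP-D3(BJ)/def2-SVP in the gas phase that comes to 22.2 kcal/mol. On the same geometries, the second method yields a barrier in electronic energy above the complex of the two partners at ωB97M-V/def2-TZVP//B3LYP-D3(BJ)/def2-SVP in the gas phase that comes to 27.7 kcal/mol.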